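`C[C@@:8]1(c2ccncc2)[CH2:5][CH:1]=[N:2]1>>C/[C:8](c1ccncc1)=[N:2]\[CH:1]=[CH2:5]`

`C[C@:8]1(c2ccc(Cl)cc2)[CH2:5][CH:1]=[N:2]1>>C/[C:8](c1ccc(Cl)cc1)=[N:2]\[CH:1]=[CH2:5]`

The pair shown is made of two reactions of a single class: each time, from left to right as drawn, a four-electron ring opening of a 1-azetine.

Same core in the 4-pyridyl member and the 4-chlorophenyl member: the left-hand side is a four-membered ring of C8, C5, C1 and N2, closed by the bond between N2 and C8. C1 carries one hydrogen and is double-bonded to N2; C5 is a ring methylene between C1 and C8; C8 is the ring's quaternary carbon, carrying a methyl group and the aryl group. The right-hand side is an open chain, atoms in the sequence C5, C1, N2, C8, with C5 as a methylene end. Bond changes, for both members alike: C5-C8 breaks, C5-C1 rises to a double bond, N2-C8 rises to a double bond, and C1-N2 drops to a single bond. The one changed group is the aryl group on C8. In the 4-pyridyl member it is a six-membered ring with a ring nitrogen opposite the carbon attached to C8; in the 4-chlorophenyl member it is a benzene ring with chlorine at that opposite position. On each side of each reaction that group sits directly on C8, an atom whose bonds change.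

Reaction energies are ranked with their signs, the more negative being the lower, and not ranked at 1.0 kcal/mol or less apart; the same structures, those optimised in the gas phase, are used in both media; one definition serves both members: right-hand side less left-hand side, taken between the reactant and the product, each at its lowest located minimum; neither the kind of energy nor the level changes: each number is an electronic reaction energy at B3LYP-D3(BJ)/def2-SVP.

The reaction energies in the gas phase are -11.7 kcal/mol (the 4-pyridyl member) and -12.6 kcal/mol (the 4-chlorophenyl member); neither is named as the lower, since 0.9 kcal/mol is too close to call.

The 4-pyridyl member's reaction energy in a conductor-like polarizable continuum model of acetonitrile amounts to -11.0 kcal/mol, the 4-chlorophenyl member's to -12.1 kcal/mol, so that the 4-chlorophenyl member lies 1.1 kcal/mol lower.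

The 4-chlorophenyl member's reaction energy less the 4-pyridyl member's equals the energy of an exchange on paper, in which the 4-chlorophenyl member's reaction runs forwards and the 4-pyridyl member's backwards.

Between the gas phase and the conductor-like model of acetonitrile the shifts in reaction energy are +0.7 kcal/mol for the 4-pyridyl member, +0.5 kcal/mol for the 4-chlorophenyl member; the difference reads -0.9 kcal/mol in the gas phase and -1.1 kcal/mol in the conductor-like model of acetonitrile and so changes by 0.2 kcal/mol.

The count for this class covers 313 pairs built from 264 reactions: a reaction energy shifts by 0.9 kcal/mol in the median, a difference by 0.4 kcal/mol (sizes only); eight in ten differences change by 0.8 kcal/mol at most; for the 232 pairs that can be ranked in the gas phase, the ranking in the conductor-like model of acetonitrile is the same in 218, reversed in none and too close to call in 14; the pairs counted for the class include this pair.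

Given a further pair from this class, take the difference as it stands in the gas phase and use that value in the conductor-like model of acetonitrile: eight pairs out of ten stay within 0.8 kcal/mol; in 218 of the 232 ranked pairs the lower member stays the same; single reaction energies are shifted at least twice as much, 0.9 kcal/mol against 0.4 kcal/mol in the median; the counts compare one setting with the other and give no verdict on the continuum model.

This pair: a change of 0.2 kcal/mol in the difference, within the 0.8 kcal/mol that covers eight pairs in ten; and a ranking is possible in the conductor-like model of acetonitrile (the 4-chlorophenyl member lower) but not in the gas phase.

How often such an estimate holds was counted on some computed cases of the class; for further cases it may hold less often.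

With the geometries unchanged, a better level, ωB97M-V/def2-TZVP, gives gas-phase reaction energies of -4.7 kcal/mol for the 4-pyridyl member and -5.4 kcal/mol for the 4-chlorophenyl member.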